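What happens to the bonds in `C[C:9](=O)[O:5]N[CH:8]=[O:6]>>C[C:9](=O)[O:6][CH:8]1N[O:5]1`, and how far does the barrier of this step depend on the kind of calculation?

A class here gathers steps in which the same bonds change; in this step two carbon-oxygen bonds form, a carbon-oxygen bond breaks and a carbon-oxygen double bond becomes a single bond; its fellow members are steps that start from one molecule, from two public data sets, recomputed here. The class takes in which changing bonds share an atom and leaves out all else in a structure; in size the members go up to 10 non-hydrogen atoms.

Let us take the bonds by their labels. C8-O5 and C9-O6 have to be made, C9-O5 has to be broken, and C8-O6 drops to a single bond. The reactant is one open chain. C9 is the carbon of an acetyl group: it bears a methyl group and a doubly bonded oxygen that carries no label, and its third bond goes to O5. O5 has two single bonds, to C9 and to a nitrogen. That nitrogen bears one hydrogen and C8. C8 is a formyl carbon, with one hydrogen and a double bond to O6, and O6 is a terminal oxygen. The chain from C9 to O6 runs through O5, the nitrogen and C8. At the saddle point the reacting atoms form a ring of four atoms. New in the product is a three-membered ring of C8, O5 and the nitrogen. C8 has four single bonds there, to its hydrogen, the nitrogen, O5 and O6, and the acetyl group now stands on O6.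

Counted from the minimum at the reactant end of the path: electronic energies, gas phase, geometries from B3LYP-D3(BJ)/def2-SVP throughout. Between M06-2X/def2-TZVP and ωB97M-V/def2-TZVP this step's barrier moves by -2.5 kcal/mol: from 65.5 kcal/mol to 63.0 kcal/mol. Its class, 72 steps computed alike, has a median of -3.0 kcal/mol for that change, with eight of ten from -3.9 kcal/mol to -2.4 kcal/mol: this step lies inside that span. Take the barrier at M06-2X/def2-TZVP of a next step computed alike and add the median of its class; the barrier at ωB97M-V/def2-TZVP should lie within 0.9 kcal/mol of that: the sum lay that near in eight of ten or more of the steps counted. Left as it stands, this step's 65.5 kcal/mol at M06-2X/def2-TZVP lies 2.5 kcal/mol from its barrier at ωB97M-V/def2-TZVP; the class's median added gives a sum of 62.5 kcal/mol, 0.5 kcal/mol away: within the allowance. This step is itself among the 72 steps counted.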